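Notes to self, the substrate with the fluorobenzyl bromide: `CCOc1ccc2c(c1)c(-c1ccc[nH]c1=O)c([C:9](=O)[O-:7])n2Cc1ccc(F)cc1F.Fc1ccc([CH2:4][Br:1])cc1>>CCOc1ccc2c(c1)c(-c1ccc[nH]c1=O)c([C:9](=O)[O:7][CH2:4]c1ccc(F)cc1)n2Cc1ccc(F)cc1F.[Br-:1]`.

The forecaster reasoned that an oxygen of the carboxylate would attack C4 from the back side while bromide left. The step drawn here, read from left to right, is a displacement of halide from an alkyl halide by a carboxylate.

Reading the drawing: O7 is a carboxylate oxygen on C9, and C4 is the methylene carbon of the fluorobenzyl bromide, bonded to Br1. The substrate bears the formal negative charge on O7, and on the right that charge sits on bromide. O7-C4 forms and C4-Br1 breaks in the same step.

Back to the height of the barrier. The forecaster judged the carboxylate no strong nucleophile. It reasoned that conjugation with the indole ring would soften it further. The forecaster argued that twisting out of plane might keep its charge localized and reactive. The forecaster thought the benzylic ring should lower the barrier because it would stabilize the transition state. Bromide should be a good leaving group. The forecaster assumed the barrier would be climbed from the bound partners. Ordering those partners at the transition state should add slightly to it. From these points the forecaster inferred a value for the barrier.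

Then the bond lengths. The forecaster reasoned that the step should be clearly exothermic because bromide would be a weaker base than the carboxylate. It reasoned that such a step should give a somewhat early transition state. The forecaster thought that benzylic systems would be loose. It reasoned that C4-Br1 should be stretched beyond a normal bond and that O7-C4 should stay long.

Now the calculation. Structures and energies are those of the neural network potential OrbMol v2, which imitates ωB97M-V/def2-TZVPD; only one starting conformer was followed. Here the level is OrbMol v2 in the gas phase, energies are told in free energy (low modes after Grimme, 1 atm) and a barrier is measured from the complex of the two partners, save where something else is named.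

How high is the climb? The calculation gives a 13.5 kcal/mol barrier. The blind forecast of 14.0 kcal/mol for the barrier lies 0.5 kcal/mol over the calculated value and counts as a hit.

Next, the saddle point itself. By bond order is meant the Wiberg bond order from GFN2-xTB, by charge the GFN2-xTB charge, on the potential's geometries. The transition state shows an O7-C4 bond order of 0.29 at the transition state, a C4-Br1 bond order of 0.49 and a C9-O7 bond order of 1.38. The three atoms of the displacement form an angle O7-C4-Br1 of 168° at the transition state.

Lengths now, the bond to bromide taken up here. The reactant has C4-Br1 measuring 1.99 Å at the reactant end of the path, and the optimised saddle point has C4-Br1 measuring 2.47 Å at the transition state. The forecast of 2.40 Å for C4-Br1 is 0.07 Å shorter than the calculated value and counts as a hit.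

Then the bond to oxygen. The product has O7-C4 measuring 1.45 Å at the product end of the path, and the saddle point has O7-C4 measuring 2.05 Å at the transition state. The forecast of 2.03 Å for O7-C4 is 0.02 Å shorter than the calculated value and counts as a hit.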